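Which bonds have to be made and broken in `C/[CH:6]=[C:7](O)\[N:3]=[C:9](/N)O>>C[CH:6]1[N:3]2[C:9](N)(O)[C:7]21O`, and how high is the barrier to doing that?

The class of this step gathers steps that start from one molecule, drawn from a public data set and recomputed alike, in each of which, as here, a carbon-carbon bond forms, a carbon-nitrogen bond forms, a carbon-carbon double bond becomes a single bond and a carbon-nitrogen double bond becomes a single bond. In the steps of one class the same bonds change and the same ones share an atom; the members have at most 9 non-hydrogen atoms.

Two bonds are made: C9-C7 forms and C6-N3 forms. Nothing is broken outright, yet two double bonds give way: C7-C6 drops to a single bond and C9-N3 drops to a single bond. The reactant is an open chain. C6 bears a methyl group and a hydrogen and is double-bonded to C7; C7 bears a hydroxyl group and a single bond to N3; N3 is double-bonded to C9 and carries no hydrogen; C9 bears an amino group and a hydroxyl group. Each new bond reaches past one atom of that chain: C9 reaches past N3 to C7, and C6 reaches past C7 to N3. The product is bicyclic, two three-membered rings sharing the N3-C7 bond, one ring made of C6, C7 and N3, the other of C7, C9 and N3. N3 now bears three ring carbons, C6, C7 and C9. C7 bears C6, C9, N3 and its hydroxyl group, C6 its methyl group and a hydrogen besides C7 and N3, and C9 its amino and hydroxyl groups besides C7 and N3.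

Electronic energies in the gas phase, barriers from the minimum at the reactant end of the path; both levels on geometries from B3LYP-D3(BJ)/def2-SVP. This step's barrier is 82.4 kcal/mol at M06-2X/def2-TZVP and 81.1 kcal/mol at ωB97M-V/def2-TZVP: it moves by -1.3 kcal/mol. The 91 steps of its class computed alike show -1.3 kcal/mol in the median for that change, eight of ten between -2.8 kcal/mol and +0.5 kcal/mol: this step lies inside that span. The class moves by -1.3 kcal/mol in the median, by less than its allowance; on a single step the median may help or not; for a next step computed alike expect the barrier at ωB97M-V/def2-TZVP within 1.8 kcal/mol of its barrier at M06-2X/def2-TZVP plus the class's median: in the class itself that held for eight of ten or more of the steps. Taken as it is, this step's barrier at M06-2X/def2-TZVP misses the one at ωB97M-V/def2-TZVP by 1.3 kcal/mol; once the median is added the distance is 0.0 kcal/mol (the sum: 81.1 kcal/mol): within the allowance. This step belongs to the 91 steps counted.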